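`F/[CH:9]=[CH:6]/[CH:4]=[CH2:8].O=C1C=CC(=O)[CH:5]=[C:1]1Cl`

Start with the groups around the reacting carbons. The quinone `O=C1C=CC(=O)[C:1](Cl)=[CH:5]1` is the same in all four reactions, and its reacting double bond runs between C5 and C1. C1 carries the chlorine, C5 carries a hydrogen, and each of the two sits next to a carbonyl carbon. The diene has a bare methylene end at C8, then C4 and C6, and at its other end C9, which carries the one group that varies. That group is a fluorine in `[CH2:8]=[CH:4]/[CH:6]=[CH:9]/F`, a trifluoromethyl group in `[CH2:8]=[CH:4]/[CH:6]=[CH:9]/C(F)(F)F`, a methyl group in `[CH2:8]=[CH:4]/[CH:6]=[CH:9]/C` and a bromine in `[CH2:8]=[CH:4]/[CH:6]=[CH:9]/Br`. The fluoro and bromo members put a halogen on C9; the trifluoromethyl and methyl members put a carbon there.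

The fluoro reaction can stand as the example: `F/[CH:9]=[CH:6]/[CH:4]=[CH2:8].O=C1C=CC(=O)[CH:5]=[C:1]1Cl>>O=C1C=CC(=O)[C@H:5]2[CH2:8][CH:4]=[CH:6][C@H:9](F)[C@@:1]12Cl`. Two bonds form, C8-C5 and C9-C1, and they close a new six-membered ring on the quinone. C4-C6 rises to a double bond, C8-C4 and C6-C9 drop to single bonds, and C5-C1 drops to a single bond. The reacting atoms form a ring of six atoms at the transition state in every member. The varied group sits on C9, one end of the C9-C1 bond, and in a product such as `C[C@H:9]1[CH:6]=[CH:4][CH2:8][C@@H:5]2C(=O)C=CC(=O)[C@@:1]21Cl` it stands on the carbon next to the chlorine-bearing C1. The other new bond, C8-C5, lies at the opposite end of the diene from that group.

From the structures alone, the barrier should fall as the diene gets richer in electrons, and it should rise as the diene gets poorer. The forecaster reasoned that the quinone would be the electron-poor partner and that the diene would give electrons to it. The methyl group should push density into the diene and should be small enough to matter little at C1, which would give it the lowest barrier. Fluorine should pull density inductively and hand some back through its lone pairs, and the forecaster judged that its small size would keep the net effect mild and leave it second. Bromine should hand back less, and the forecaster expected its size to tell beside the chlorine on C1, which would leave it third. The trifluoromethyl group should only pull density out of the diene, and it was thought to be the largest of the four groups at that contact, which would leave it with the highest barrier.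

A word on the energies: unless something else is named, an energy here is an electronic energy at ωB97M-V/def2-TZVP on geometries from B3LYP-D3(BJ)/def2-SVP in the gas phase, and a barrier is counted from the separated molecules. The members are compared by their exo transition states, and the endo ones are left out. The blind forecast that the barriers would rise in the order the methyl member, the fluoro member, the bromo member and the trifluoromethyl member holds as far as the calculation tells them apart: in rising order of the barrier in electronic energy above the separated molecules at ωB97M-V/def2-TZVP//B3LYP-D3(BJ)/def2-SVP in the gas phase: the methyl member, 15.1 kcal/mol; the bromo member, 17.4 kcal/mol, and the fluoro member, 17.5 kcal/mol, about the same; the trifluoromethyl member, 20.2 kcal/mol. The calculation gives a range of 5.1 kcal/mol between the lowest and the highest value of the barrier in electronic energy above the separated molecules at ωB97M-V/def2-TZVP//B3LYP-D3(BJ)/def2-SVP in the gas phase in the series.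

Does the reaction energy go along with the barrier here? The computed values come next: in rising order of the reaction energy in electronic energy between the separate, relaxed molecules of the two sides at ωB97M-V/def2-TZVP//B3LYP-D3(BJ)/def2-SVP in the gas phase: the bromo member, -44.0 kcal/mol, and the fluoro member, -43.8 kcal/mol, and the methyl member, -43.0 kcal/mol, about the same; the trifluoromethyl member, -41.5 kcal/mol.

And the length of the forming C8-C5 bond? In rising order of the length of C8-C5 at the transition state: the methyl member, 1.98 Å, and the bromo member, 2.00 Å, about the same; the trifluoromethyl member, 2.07 Å, and the fluoro member, 2.09 Å, about the same. Among the four members, in every pair that differs in both, the lower barrier in electronic energy above the separated molecules at ωB97M-V/def2-TZVP//B3LYP-D3(BJ)/def2-SVP in the gas phase goes with the shorter C8-C5 distance at the transition state; in two further pairs the barrier differs though that distance does not.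

Charges and bond orders come next, and charges are IAO charges and bond orders are Wiberg bond orders in the IAO basis, at B3LYP-D3(BJ)/def2-SVP. What does the carbon that carries the varied group look like at the transition state? In rising order of the charge on C9 at the transition state: the bromo member, -0.20 e, and the trifluoromethyl member, -0.18 e, about the same; the methyl member, -0.06 e; the fluoro member, 0.19 e. Among the four members, in three of the four pairs that differ in both, the lower barrier in electronic energy above the separated molecules at ωB97M-V/def2-TZVP//B3LYP-D3(BJ)/def2-SVP in the gas phase goes with the more positive charge on C9 at the transition state, in the other one with the more negative; in one further pair the barrier differs though that charge does not.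

At the methylene end the calculation has C8 with a charge of -0.24 e at the transition state of the methyl member, set beside C8 with a charge of -0.22 e at the transition state of the trifluoromethyl member. On the quinone side there is C1 with a charge of -0.08 e at the transition state of the methyl member, set beside C1 with a charge of -0.05 e at the transition state of the trifluoromethyl member.

How far have the two new bonds come? The transition state is early in all four members. In the fluoro member, C8-C5 stands at 45% of its change in bond order at the transition state of the fluoro member, and C9-C1 stands at 27% of its change in bond order. In the trifluoromethyl member, C8-C5 stands at 46% of its change in bond order at the transition state of the trifluoromethyl member, and C9-C1 stands at 28% of its change in bond order. For the methyl member, C8-C5 stands at 51% of its change in bond order at the transition state of the methyl member, and C9-C1 stands at 20% of its change in bond order. C8-C5 is further along than C9-C1 at the transition state of the methyl member. For the bromo member, C8-C5 stands at 50% of its change in bond order at the transition state of the bromo member, and C9-C1 stands at 22% of its change in bond order. C8-C5 is further along than C9-C1 at the transition state of the bromo member.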